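`CC(C)=[C:6]=[C:9](N)[C-:7]=[NH2+:4]`

A: On seeing the structures, the forecaster thought of a ring closure in which the carbanionic carbon C7 would attack C6, the central carbon of the allene. The reactant is `CC(C)=[C:6]=[C:9](N)[C-:7]=[NH2+:4]`, and the product is `CC(C)=[C:6]1[C:7]([NH2:4])=[C:9]1N`.

B: What can be read off the drawings alone?

A: C7 carries a formal negative charge and N4 a formal positive one, and the product is drawn without formal charges. C6-C7 forms, which closes a ring of three carbons, C6, C7 and C9. The isopropylidene group stays outside that ring, on C6.

B: And the other bonds on the drawing?

A: C7-N4 drops to a single bond. C7-C9 rises to a double bond. C6-C9 drops to a single bond.

B: How did the reasoning toward the barrier go?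

A: The forecaster reasoned that a charge-separated reactant in the gas phase would lie high in energy. It reasoned that collapse to a neutral molecule should therefore release much energy. The forecaster argued that the short chain would already keep the two carbons near each other. The cost was expected to lie in bending the allene and the carbanion toward a three-membered arrangement, and in gathering the spread-out negative charge on C7. A low barrier was expected from all this.

B: And the look of the transition state?

A: The forecaster reasoned that an energy-releasing step with a soft carbanion approaching the allene carbon should pass its saddle point early. The new bond was expected to be still long there.

B: Then to the calculation. What does the geometry of the saddle point look like?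

A: The reacting atoms form a ring of three, and the calculation gives C6-C7 measuring 1.92 Å at the transition state, against C6-C7 measuring 1.44 Å at the product end of the path. The saddle point carries a single imaginary frequency of 295i cm-1.

B: How far along is the new bond in terms of bond order?

A: A word on definitions: the bond orders are of Wiberg's kind, in the IAO basis and the charges are IAO charges, at B3LYP-D3(BJ)/def2-SVP. The calculation gives a bond order of 0.44 for C6-C7 at the transition state, and C6-C7 has made 39% of its change in bond order. The three partners show a bond order of 1.38 for C7-N4, a bond order of 1.29 for C7-C9 and a bond order of 1.45 for C6-C9. As for the course of the path, along the path the bonds change in one stage.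

B: What about the charge on the attacking carbon?

A: The calculation gives a charge of -0.19 e on C7 at the reactant end of the path and a charge of -0.13 e on C7 at the transition state. Its target has a charge of -0.02 e on C6 at the reactant end of the path and a charge of -0.03 e on C6 at the transition state.

B: Now the energies. What is the convention?

A: It is this: unless something else is named, an energy here is an electronic energy at ωB97M-V/def2-TZVP on geometries from B3LYP-D3(BJ)/def2-SVP in the gas phase, and a barrier is counted from the minimum at the reactant end of the path. The calculation gives a 13.8 kcal/mol barrier in electronic energy above the minimum at the reactant end of the path at ωB97M-V/def2-TZVP//B3LYP-D3(BJ)/def2-SVP in the gas phase. For the whole step it gives a reaction energy of -10.7 kcal/mol in electronic energy between the minima at the two ends of the path at ωB97M-V/def2-TZVP//B3LYP-D3(BJ)/def2-SVP in the gas phase.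

B: Item by item, then. The position of the saddle point?

A: The blind forecast that the transition state would be early holds: the saddle point is early.

B: The length of the new bond?

A: The blind forecast of 2.10 Å for C6-C7 at the transition state came out 0.18 Å too long.

B: And the barrier?

A: The blind forecast of 6.0 kcal/mol for the barrier in electronic energy above the minimum at the reactant end of the path at ωB97M-V/def2-TZVP//B3LYP-D3(BJ)/def2-SVP in the gas phase came out 7.8 kcal/mol too low.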